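`Fc1ccccc1/[CH:9]=[CH:4]/[CH2:7][Si:8](F)(F)F`

Common to both reactions is a three-carbon chain, C7, C4 and C9, with a trifluorosilyl group on C7 and an aryl ring on C9: `Fc1ccccc1/[CH:9]=[CH:4]/[CH2:7][Si:8](F)(F)F` and `Cc1ccc(/[CH:9]=[CH:4]/[CH2:7][Si:8](F)(F)F)cc1`. In both, Si8-C9 forms and Si8-C7 breaks in the same step, and the silicon passes from one end of the chain to the other, as drawn for the 2-fluorophenyl member: `Fc1ccccc1/[CH:9]=[CH:4]/[CH2:7][Si:8](F)(F)F>>Fc1ccccc1[C@H:9]([CH:4]=[CH2:7])[Si:8](F)(F)F`. Along the chain, C7-C4 rises to a double bond and C4-C9 drops to a single bond. The aryl ring alone differs. One member has a fluorine on the ring carbon next to the point of attachment, and the other has a methyl group on the ring carbon opposite it. That ring is bonded directly to C9, an atom that gains a bond to silicon.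

What does this exchange do to the barrier, and does the transition state change with it? For the energies, energies are given in electronic energy at ωB97M-V/def2-TZVP//B3LYP-D3(BJ)/def2-SVP in the gas phase, unless something else is named, and a barrier is counted from the minimum at the reactant end of the path. On the barrier itself, from the 4-methylphenyl member to the 2-fluorophenyl member the barrier in electronic energy above the minimum at the reactant end of the path at ωB97M-V/def2-TZVP//B3LYP-D3(BJ)/def2-SVP in the gas phase goes down by 1.3 kcal/mol, from 47.5 kcal/mol to 46.2 kcal/mol.

Now the transition states, where by bond order is meant the Wiberg bond order in the IAO basis, by charge the IAO charge, at B3LYP-D3(BJ)/def2-SVP. C9 carries the ring, and the question opens at Si8-C9, the bond forming there; then comes Si8-C7, the bond breaking at the other end of the chain. Which of the two has come further in each member? At the transition state of the 4-methylphenyl member, Si8-C7 is further along than Si8-C9, and Si8-C7 is further along than Si8-C9 at the transition state of the 2-fluorophenyl member. As for the place of the saddle point on the path, the transition state is central in both members. For the remaining measures of the saddle point, the two members are about the same in the mean share of their change in bond order that the two forming and breaking bonds have made, the charge on Si8, the charge on C7, the charge on C9 and the synchronicity, all at the transition state.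

Where does the step end? The reaction energy in electronic energy between the minima at the two ends of the path at ωB97M-V/def2-TZVP//B3LYP-D3(BJ)/def2-SVP in the gas phase for the 4-methylphenyl member, 5.3 kcal/mol, and that for the 2-fluorophenyl member, 4.8 kcal/mol, are about the same.

How far does the effect hang on the method? The calculation comes to a barrier of 47.2 kcal/mol in electronic energy above the minimum at the reactant end of the path at B3LYP-D3(BJ)/def2-SVP in the gas phase for the 4-methylphenyl member. Beside it stands a barrier of 45.4 kcal/mol in electronic energy above the minimum at the reactant end of the path at B3LYP-D3(BJ)/def2-SVP in the gas phase for the 2-fluorophenyl member.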